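Notes to self on the acyl-type shift in `[H]/N=C(/CN=C)C(N)=O`. What the forecaster could see: the two drawn structures, the list of bonds that change, and the method to be used. What it could not see: any energy, any length, any bond order from the calculation. The whole forecast therefore comes from reading the drawing.

The drawing first. In the labelled reactant `[H]/N=[C:8](/CN=C)[C:5](=[O:6])[NH2:7]`, C5 is the amide carbon. It carries O6 as a double bond, the amino nitrogen N7, and C8. C8 is the imine carbon, and it also bears the methylene arm that leads on to the second imine group. In the product `[H]/N=[C:8](/CN=C)[O:6][C-:5]=[NH2+:7]`, C8 sits on O6. C5 keeps only O6 and N7 as neighbours and is drawn with a negative formal charge next to a positive N7. So C8-O6 forms and C5-C8 breaks. C5, O6 and C8 are the reacting atoms, and they make up a ring of three atoms at the transition state.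

Now the forecaster's reasoning, shortened. The forecaster pictured C8 swinging from C5 over to O6, bridging the two on the way. It reasoned that the product, with its two-coordinate carbon leaning on nitrogen, should lie well above the starting amide in energy. From that the forecaster inferred that the saddle point would look like the product, that is, late. In the forecaster's view the carbon-carbon bond would be largely gone there, and the new carbon-oxygen bond would already be short. On the cost, the forecaster argued that cutting a carbon-carbon single bond in a three-centre arrangement and ending on such a carbon should be expensive, and it guessed its barrier accordingly.

On to the calculation, geometry before energy. The forming bond comes up as C8-O6 measuring 1.59 Å at the transition state, to be set against C8-O6 measuring 1.39 Å at the product end of the path. For that distance, the blind forecast of 1.65 Å for C8-O6 at the transition state is 0.06 Å longer than the calculated value and counts as a hit. The breaking bond starts with C5-C8 measuring 1.53 Å at the reactant end of the path, and the optimised saddle point has C5-C8 measuring 1.73 Å at the transition state. The forecast of 1.95 Å for C5-C8 is 0.22 Å longer than the calculated value.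

Next question for my notes: how far have the two bonds come at that geometry? A convention for this part: by bond order is meant the Wiberg bond order in the IAO basis, by charge the IAO charge, at B3LYP-D3(BJ)/def2-SVP. The saddle point shows a bond order of 0.59 for C8-O6 at the transition state and a bond order of 0.53 for C5-C8. Converted to progress, C8-O6 stands at 58% of its change in bond order, and C5-C8 stands at 43% of its change in bond order. Between the two, at the transition state, C8-O6 is further along than C5-C8. The two spectator-looking bonds on C5 are worth writing down too: the computed structure has a bond order of 1.44 for C5-N7 at the transition state and a bond order of 1.32 for C5-O6. Averaged over the pair that matters, the two forming and breaking bonds have made 51% of their change in bond order on average. Where that places the saddle point along the path: the blind forecast that the transition state would be late does not hold: the saddle point is central. Also noted: the path has a single stage.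

Charges, each atom beside its own reactant value. C5 goes from a charge of 0.40 e on C5 at the reactant end of the path to a charge of 0.16 e on C5 at the transition state. C8 goes from a charge of 0.14 e on C8 at the reactant end of the path to a charge of 0.33 e on C8 at the transition state. O6 goes from a charge of -0.47 e on O6 at the reactant end of the path to a charge of -0.38 e on O6 at the transition state.

Energies at the end. The convention, stated one time: barriers are counted from the minimum at the reactant end of the path; unless something else is named they are given in electronic energy, in the gas phase, at ωB97M-V/def2-TZVP//B3LYP-D3(BJ)/def2-SVP. The step as a whole comes with a 38.1 kcal/mol reaction energy in electronic energy between the minima at the two ends of the path at ωB97M-V/def2-TZVP//B3LYP-D3(BJ)/def2-SVP in the gas phase. For the climb I checked the other two functionals on the same geometries. One check yields a barrier in electronic energy above the minimum at the reactant end of the path at B3LYP-D3(BJ)/def2-SVP in the gas phase that comes to 69.8 kcal/mol. The other yields a barrier in electronic energy above the minimum at the reactant end of the path at M06-2X/def2-TZVP//B3LYP-D3(BJ)/def2-SVP in the gas phase that comes to 67.7 kcal/mol. The reference value for these notes is a barrier in electronic energy above the minimum at the reactant end of the path at ωB97M-V/def2-TZVP//B3LYP-D3(BJ)/def2-SVP in the gas phase that comes to 68.2 kcal/mol. Against that number, the blind forecast of 58.0 kcal/mol for the barrier in electronic energy above the minimum at the reactant end of the path at ωB97M-V/def2-TZVP//B3LYP-D3(BJ)/def2-SVP in the gas phase lies 10.2 kcal/mol under the calculated value.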